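`CC(=O)[N-:7][N+:8](C)=[CH2:6].O=C[CH:1]=[CH2:5]`

Keep your eye on two pairs of atoms, C6-C1 and N7-C5, in this reaction: `CC(=O)[N-:7][N+:8](C)=[CH2:6].O=C[CH:1]=[CH2:5]>>CC(=O)[N:7]1[N:8](C)[CH2:6][C@H:1](C=O)[CH2:5]1`. As drawn, from left to right, this step is a 1,3-dipolar cycloaddition of an azomethine imine to an alkene. What is the molecule on the left? The azomethine imine `[CH2:6]=[N+:8](C)[N-:7]C(C)=O` is a chain of C6, N8 and N7. You find C6 as a methylene end, joined by a double bond to N8. N8 carries a methyl group and the formal positive charge, while N7 carries an acetyl group and the formal negative charge. And its partner? The alkene `[CH2:5]=[CH:1]C=O` has a double bond joining C1 and C5. C5 is a methylene end, and C1 carries one hydrogen and a formyl group. Now read the right-hand side. The product `CC(=O)[N:7]1[CH2:5][C@@H:1](C=O)[CH2:6][N:8]1C` is a saturated ring of five atoms, two nitrogens side by side and three carbons. What is new there? C6-C1 forms, and N7-C5 forms. What is gone? C6-N8 drops to a single bond, C1-C5 drops to a single bond, and no atom leaves. Where are the charges? N7 and N8 are formally neutral in the product. C1 is now a stereocentre, drawn with one configuration, and it bears C6, C5, the formyl group and its hydrogen. Both levels are run on one set of geometries, from B3LYP-D3(BJ)/def2-SVP; a reaction energy is the difference between the separate, relaxed molecules of the two sides; the comparison is of electronic energies in the gas phase. For this step the calculation gives a reaction energy of -36.9 kcal/mol at B3LYP/def2-SVP and of -44.8 kcal/mol at B3LYP-D3(BJ)/def2-SVP; that is a shift of -7.9 kcal/mol. Within the class, over 238 counted steps, the same change of level shifts the reaction energy by -8.8 kcal/mol in the median, by -10.7 kcal/mol to -7.3 kcal/mol in eight of ten; this step is among those counted and lies inside that span. As to a further step of the class, the estimate of the reaction energy at B3LYP-D3(BJ)/def2-SVP is the value at B3LYP/def2-SVP less 8.8 kcal/mol, give or take 1.9 kcal/mol (how far that span reaches from its median); the margin tells how well the one level can stand in for the other in this class, not how accurate either is. Applied to this step, the rule turns -36.9 kcal/mol into -45.7 kcal/mol (less 8.8 kcal/mol), against -44.8 kcal/mol at B3LYP-D3(BJ)/def2-SVP; the difference, 0.9 kcal/mol, is inside the margin.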